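Take the ring of reacting atoms at the transition state, six atoms in all, and read them off the reaction: `C[C:7](=[CH2:2])[CH:8]=[O:1].c1coc([CH:5]=[CH2:9])c1>>C[C:7]1=[CH:8][O:1][C@H:5](c2ccco2)[CH2:9][CH2:2]1`. The step drawn here, read from left to right, is a hetero-Diels-Alder reaction of a heterodiene with an alkene. Going round that ring one meets O1, C8, C7, C2, C9 and C5, and the shape of this transition state is endo. In `[CH2:2]=[C:7](C)[CH:8]=[O:1]`, C2 is a methylene end doubly bonded to C7, C7 carries a methyl group and joins C8, and C8 is doubly bonded to O1. In `[CH2:9]=[CH:5]c1ccco1`, C9 is a methylene end doubly bonded to C5, and C5 bears the furan ring. Two bonds form, C2-C9 and O1-C5. C7-C8 rises to a double bond, while C2-C7, C8-O1 and C9-C5 each drop to a single bond.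

What has to be known before any energy can be weighed? Where the structures come from. The saddle point and the minima on both sides were optimised at B3LYP-D3(BJ)/def2-SVP in the gas phase, and every other level here is a single point on those structures. Three questions stay open. How high is the barrier at the geometry's own level? What does each other level give on the same structures? How far does each of those numbers lie from the first?

What follows is electronic energy at B3LYP-D3(BJ)/def2-SVP in the gas phase, with each barrier counted from the separated molecules, wherever nothing else is named. The geometry's own level gives a barrier of 15.0 kcal/mol above the separated molecules, in electronic energy at B3LYP-D3(BJ)/def2-SVP in the gas phase.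

What does the first single point say? It brings a barrier of 22.4 kcal/mol above the separated molecules, in electronic energy at B3LYP/6-31G(d)//B3LYP-D3(BJ)/def2-SVP in the gas phase. The second has a barrier of 23.1 kcal/mol above the separated molecules, in electronic energy at B3LYP/def2-SVP//B3LYP-D3(BJ)/def2-SVP in the gas phase. A third single point yields a barrier of 13.3 kcal/mol above the separated molecules, in electronic energy at PBE0-D3(BJ)/def2-SVP//B3LYP-D3(BJ)/def2-SVP in the gas phase. The fourth comes out with a barrier of 16.7 kcal/mol above the separated molecules, in electronic energy at PBE0-D3(BJ)/def2-TZVP//B3LYP-D3(BJ)/def2-SVP in the gas phase. The last of the series supplies a barrier of 23.8 kcal/mol above the separated molecules, in electronic energy at ωB97X-D/def2-TZVP//B3LYP-D3(BJ)/def2-SVP in the gas phase.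

A barrier leaves a further question open: how far apart do the two sides of the reaction lie at each level? The geometry's own level gives a -25.4 kcal/mol reaction energy between the separate, relaxed molecules of the two sides, in electronic energy at B3LYP-D3(BJ)/def2-SVP in the gas phase. The first single point brings a -17.9 kcal/mol reaction energy between the separate, relaxed molecules of the two sides, in electronic energy at B3LYP/6-31G(d)//B3LYP-D3(BJ)/def2-SVP in the gas phase. The second has a -18.2 kcal/mol reaction energy between the separate, relaxed molecules of the two sides, in electronic energy at B3LYP/def2-SVP//B3LYP-D3(BJ)/def2-SVP in the gas phase. The third yields a -34.6 kcal/mol reaction energy between the separate, relaxed molecules of the two sides, in electronic energy at PBE0-D3(BJ)/def2-SVP//B3LYP-D3(BJ)/def2-SVP in the gas phase. The fourth comes out with a -28.7 kcal/mol reaction energy between the separate, relaxed molecules of the two sides, in electronic energy at PBE0-D3(BJ)/def2-TZVP//B3LYP-D3(BJ)/def2-SVP in the gas phase. The last supplies a -25.2 kcal/mol reaction energy between the separate, relaxed molecules of the two sides, in electronic energy at ωB97X-D/def2-TZVP//B3LYP-D3(BJ)/def2-SVP in the gas phase.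

One thing remains to be asked of the barriers: what separates each single point from the level on which the structures were found? Take them in the same order. For the first, from B3LYP-D3(BJ)/def2-SVP to B3LYP/6-31G(d)//B3LYP-D3(BJ)/def2-SVP the barrier, counted from the separated molecules, rises by 7.4 kcal/mol; both barriers are in electronic energy in the gas phase. For the second, from B3LYP-D3(BJ)/def2-SVP to B3LYP/def2-SVP//B3LYP-D3(BJ)/def2-SVP the barrier, counted from the separated molecules, rises by 8.1 kcal/mol; both barriers are in electronic energy in the gas phase. For the third, from B3LYP-D3(BJ)/def2-SVP to PBE0-D3(BJ)/def2-SVP//B3LYP-D3(BJ)/def2-SVP the barrier, counted from the separated molecules, falls by 1.7 kcal/mol; both barriers are in electronic energy in the gas phase. For the fourth, from B3LYP-D3(BJ)/def2-SVP to PBE0-D3(BJ)/def2-TZVP//B3LYP-D3(BJ)/def2-SVP the barrier, counted from the separated molecules, rises by 1.7 kcal/mol; both barriers are in electronic energy in the gas phase. For the last, from B3LYP-D3(BJ)/def2-SVP to ωB97X-D/def2-TZVP//B3LYP-D3(BJ)/def2-SVP the barrier, counted from the separated molecules, rises by 8.8 kcal/mol; both barriers are in electronic energy in the gas phase.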